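`CC(=O)[N-:1][N+:2](C)=[CH2:9].CS(=O)(=O)/[CH:3]=[CH:5]/C`

Notes on one step, for later. Groups first. N1 carries an acetyl group and a formal negative charge. N2, next to it, carries a methyl group and a formal positive charge, and C9 on N2 is a bare methylene end. In the other molecule, C3 carries the methylsulfonyl group and C5 carries a methyl group. C3 and C5 share a double bond, with those two groups trans.

As drawn: `CC(=O)[N-:1][N+:2](C)=[CH2:9].CS(=O)(=O)/[CH:3]=[CH:5]/C>>CC(=O)[N:1]1[N:2](C)[CH2:9][C@@H:3](S(C)(=O)=O)[C@@H:5]1C`. As drawn, from left to right, this step is a 1,3-dipolar cycloaddition of an azomethine imine to an alkene.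

Bond bookkeeping: C9-C3 forms and N1-C5 forms. C9-N2 drops to a single bond. C3-C5 drops to a single bond. The product contains a five-membered ring.

For the barrier, the forecaster reasoned that the acetyl group on N1 would stabilise the dipole and raise the barrier somewhat. It also expected the methyl group on C5 to add a cost at the forming N1-C5 bond. For the reaction energy, the forecaster reasoned that two new sigma bonds in place of a pi bond and the dipole should pay off in energy. It also thought that the lost conjugation of the acetylated dipole should pare that back.

Now the height of the saddle point. What follows is electronic energy at ωB97M-V/def2-TZVP on geometries from B3LYP-D3(BJ)/def2-SVP in the gas phase, with each barrier counted from the separated molecules, wherever nothing else is named. The calculation finds a 3.8 kcal/mol barrier at ωB97M-V/def2-TZVP//B3LYP-D3(BJ)/def2-SVP in the gas phase, in electronic energy, above the separated molecules. The blind forecast of 13.0 kcal/mol for the barrier in electronic energy above the separated molecules at ωB97M-V/def2-TZVP//B3LYP-D3(BJ)/def2-SVP in the gas phase turned out 9.2 kcal/mol too high.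

Next, the kind of energy. Zero-point energy is the energy that the vibrations of a molecule keep in their lowest level. With it in the count, the step has a 5.6 kcal/mol barrier at ωB97M-V/def2-TZVP//B3LYP-D3(BJ)/def2-SVP in the gas phase, in electronic energy with zero-point energy, above the separated molecules. Enthalpy comes next, with a 5.0 kcal/mol barrier at ωB97M-V/def2-TZVP//B3LYP-D3(BJ)/def2-SVP in the gas phase, in enthalpy, above the separated molecules. Then free energy: the step shows a 19.7 kcal/mol barrier at ωB97M-V/def2-TZVP//B3LYP-D3(BJ)/def2-SVP in the gas phase, in free energy (harmonic, 1 atm), above the separated molecules. Treating the low modes after Grimme leaves a 20.1 kcal/mol barrier at ωB97M-V/def2-TZVP//B3LYP-D3(BJ)/def2-SVP in the gas phase, in free energy (low modes after Grimme, 1 atm), above the separated molecules. On the molar standard state, the harmonic treatment has a 17.8 kcal/mol barrier at ωB97M-V/def2-TZVP//B3LYP-D3(BJ)/def2-SVP in the gas phase, in free energy (harmonic, 1 M), above the separated molecules. The Grimme treatment on that standard state has an 18.2 kcal/mol barrier at ωB97M-V/def2-TZVP//B3LYP-D3(BJ)/def2-SVP in the gas phase, in free energy (low modes after Grimme, 1 M), above the separated molecules.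

Now the zero of the count. With the other zero, the computed climb is a 10.6 kcal/mol barrier at ωB97M-V/def2-TZVP//B3LYP-D3(BJ)/def2-SVP in the gas phase, in electronic energy, above the complex of the two partners. The same start in the Grimme treatment gives a 13.0 kcal/mol barrier at ωB97M-V/def2-TZVP//B3LYP-D3(BJ)/def2-SVP in the gas phase, in free energy (low modes after Grimme, 1 atm), above the complex of the two partners.

Last, where the step leads. The path ends with a -35.6 kcal/mol reaction energy at ωB97M-V/def2-TZVP//B3LYP-D3(BJ)/def2-SVP in the gas phase, in electronic energy, between the minima at the two ends of the path. The geometry method gives a -32.5 kcal/mol reaction energy at B3LYP-D3(BJ)/def2-SVP in the gas phase, in electronic energy, between the minima at the two ends of the path. The two sides apart have a -50.3 kcal/mol reaction energy at ωB97M-V/def2-TZVP//B3LYP-D3(BJ)/def2-SVP in the gas phase, in electronic energy, between the separate, relaxed molecules of the two sides. The blind forecast of -33.0 kcal/mol for the reaction energy in electronic energy between the separate, relaxed molecules of the two sides at ωB97M-V/def2-TZVP//B3LYP-D3(BJ)/def2-SVP in the gas phase turned out 17.3 kcal/mol too high.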